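`C1C[C@@H]2[C@H](CNC(c3ccc4OCCOc4c3)=O)C[C@H]1C[N:5]2C.[Br:3][CH2:6]C=C`

Two bonds have to change here, N5-C6 and C6-Br3, and this is the reaction as drawn: `C1C[C@@H]2[C@H](CNC(c3ccc4OCCOc4c3)=O)C[C@H]1C[N:5]2C.[Br:3][CH2:6]C=C>>C=C[CH2:6][N@+:5]1(C)C[C@H]2CC[C@@H]1[C@H](CNC(=O)c1ccc3c(c1)OCCO3)C2.[Br-:3]`. N5-C6 forms and C6-Br3 breaks. What happens here is a displacement of halide from an alkyl halide by a tertiary amine. In the substrate N5 carries a methyl group and two ring carbons; in the product it carries those three carbons and the allyl carbon C6, with a formal positive charge, and Br3 stands alone as bromide. That much we read off the structures. What we cannot read off is an energy. How high is the barrier of this step? In which kind of energy do we quote it, and from which zero? Does one saddle point carry one number, or several?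

Let us fix the terms: the scale is gas-phase electronic energy, from the separate molecules, save where noted. A neural network potential named OrbMol v2 gave both energies and geometries. For the saddle point of this step the calculation shows a barrier of 18.5 kcal/mol, in electronic energy, above the isolated molecules. The path was traced from a single starting conformer.

Now we turn from bare electronic energy to free energy. The treatment of low modes after Grimme gives each vibration an entropy between that of a harmonic oscillator and that of a free rotor, closer to the rotor the softer the vibration, while zero-point energy and enthalpy stay harmonic. With that treatment the same saddle point carries a barrier of 33.9 kcal/mol, in free energy (298 K, 1 atm, low modes treated after Grimme), above the separate molecules. Free energy instead of electronic energy raises the barrier measured from the isolated molecules by 15.4 kcal/mol.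

Next, the zero. From where is the barrier counted, and what does a second zero do to the number? Back in electronic energy, the saddle point carries a barrier of 25.7 kcal/mol, in electronic energy, above the complex of the two partners. The electronic barrier is 7.2 kcal/mol higher from the partners' complex than from the separated molecules. And in free energy the same zero gives a barrier of 27.9 kcal/mol, in free energy, above the partners' complex. The potential imitates ωB97M-V in def2-TZVPD.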